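Bonds to make in `Br[c:4]1[cH:2][cH:3]o[cH:8]1.C/[N:5]=[CH:9]/c1ccco1>>C[N:5]1[C@H:8]2O[C@H:3]([CH:2]=[C:4]2Br)[C@H:9]1c1ccco1`: C3-C9 and C8-N5. Reading the drawing, C3 and C8 are the two ring carbons beside the oxygen of the brominated ring, C4 carries the bromine, N5 carries the methyl group and C9 the furyl group. C9-N5 drops to a single bond, and so do C3-C2 and C4-C8, while C2-C4 rises to a double bond. In the product, C3 and C8 are linked three ways: through the oxygen, through C2 and C4, and through C9 and N5. As drawn, from left to right, this step is a hetero-Diels-Alder reaction of a diene with a heterodienophile. The saddle point is exo, and its reacting atoms form a ring of six atoms.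

How high does that saddle point lie? And once one number is on the page, what does it depend on: which kind of energy, and which starting point?

Convention for these notes: what follows is electronic energy at ωB97M-V/def2-TZVP on geometries from B3LYP-D3(BJ)/def2-SVP in the gas phase, with each barrier counted from the separated molecules, wherever nothing else is named. The calculation finds a barrier that comes to 27.4 kcal/mol above the separated molecules, in electronic energy at ωB97M-V/def2-TZVP//B3LYP-D3(BJ)/def2-SVP in the gas phase.

Now the kinds of energy, one at a time. Zero-point energy comes next, with a barrier that comes to 28.6 kcal/mol above the separated molecules, in electronic energy with zero-point energy at ωB97M-V/def2-TZVP//B3LYP-D3(BJ)/def2-SVP in the gas phase. Enthalpy carries a barrier that comes to 28.0 kcal/mol above the separated molecules, in enthalpy at ωB97M-V/def2-TZVP//B3LYP-D3(BJ)/def2-SVP in the gas phase. Free energy brings a barrier that comes to 42.2 kcal/mol above the separated molecules, in free energy (harmonic, 1 atm) at ωB97M-V/def2-TZVP//B3LYP-D3(BJ)/def2-SVP in the gas phase. The low modes get their own treatment in a barrier that comes to 43.0 kcal/mol above the separated molecules, in free energy (low modes after Grimme, 1 atm) at ωB97M-V/def2-TZVP//B3LYP-D3(BJ)/def2-SVP in the gas phase. The standard state of a free energy for dissolved molecules is a fixed molar concentration of each species, in place of a fixed pressure. Switching to that molar state gives a barrier that comes to 40.3 kcal/mol above the separated molecules, in free energy (harmonic, 1 M) at ωB97M-V/def2-TZVP//B3LYP-D3(BJ)/def2-SVP in the gas phase. The low-mode version of that is a barrier that comes to 41.2 kcal/mol above the separated molecules, in free energy (low modes after Grimme, 1 M) at ωB97M-V/def2-TZVP//B3LYP-D3(BJ)/def2-SVP in the gas phase.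

Now the starting point. The two partners also form a complex, and that minimum at the reactant end of the path is a second zero. From there the saddle point shows a barrier that comes to 32.9 kcal/mol above the complex of the two partners, in electronic energy at ωB97M-V/def2-TZVP//B3LYP-D3(BJ)/def2-SVP in the gas phase. In free energy that count shows a barrier that comes to 37.1 kcal/mol above the complex of the two partners, in free energy (harmonic, 1 M) at ωB97M-V/def2-TZVP//B3LYP-D3(BJ)/def2-SVP in the gas phase.

How far apart do the two zeros lie? Counted from the complex of the two partners the barrier in electronic energy at B3LYP-D3(BJ)/def2-SVP in the gas phase is 7.0 kcal/mol higher than counted from the separated molecules. The depth of the complex is no sharp number here: in a double-zeta basis close partners borrow each other's basis functions, and that lowers both the complex and the transition state by a few kcal/mol against the separated molecules.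

Last question: where does the step lead? The path ends on a 1.4 kcal/mol reaction energy between the minima at the two ends of the path, in electronic energy at ωB97M-V/def2-TZVP//B3LYP-D3(BJ)/def2-SVP in the gas phase. The step also has a 7.6 kcal/mol reaction energy between the minima at the two ends of the path, in electronic energy at B3LYP-D3(BJ)/def2-SVP in the gas phase.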